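I start at the reactant end of the path, with two separate molecules and every bond as drawn. The whole change, as drawn, is `[CH2:2]=[NH+:8][CH2-:7].Cc1ccc([C:4]#[C:3]C)cc1>>Cc1ccc([C:4]2=[C:3](C)[CH2:2][NH:8][CH2:7]2)cc1`. The step drawn here, read from left to right, is a 1,3-dipolar cycloaddition of an azomethine ylide to an alkyne.

Take the three-atom partner, `[CH2:2]=[NH+:8][CH2-:7]`. C2 is a methylene carbon joined to N8 by a double bond, and N8 carries the plus charge and one hydrogen. C7 is the other carbon on N8, and it carries the minus charge. The nitrogen stands in the middle, with a carbon end on each side.

The other partner, `C[C:3]#[C:4]c1ccc(C)cc1`, has a carbon-carbon triple bond, C3-C4. C3 bears a methyl group. C4 bears a benzene ring, and that ring has its own methyl group at the para position.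

Now read across the arrow to `C[C:3]1=[C:4](c2ccc(C)cc2)[CH2:7][NH:8][CH2:2]1`. Two bonds form: C2-C3 and C7-C4. Each carbon end of the three-atom partner goes to one alkyne carbon, so C2, N8, C7, C4 and C3 close into a ring of five atoms. C2-N8 drops to a single bond. C3-C4 is drawn as a double bond in that ring, with the methyl group on C3 and the benzene ring on C4. The plus and minus charges are gone from the drawing.

What the structures leave open is how high the path climbs and where its highest point stands. Now the ground rules for the numbers. The setting, unless another is named: electronic energy, B3LYP-D3(BJ)/def2-SVP, the gas phase, with a barrier measured from the complex of the two partners. By bond order is meant the Wiberg bond order in the IAO basis.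

The two bonds to watch are C2-C3 and C7-C4, and at 2% of the stretch of the path in which the bonds change, the electronic energy at B3LYP-D3(BJ)/def2-SVP in the gas phase is 6.3 kcal/mol above the complex of the two partners, with C2-C3 at 2.82 Å (bond order 0.06), C7-C4 at 2.88 Å (0.05).

The top of the climb is the next place to read. Where does the transition state lie? The transition state lies at 30% of the stretch of the path in which the bonds change.

How high does it stand? The calculation has an 8.8 kcal/mol barrier at B3LYP-D3(BJ)/def2-SVP in the gas phase, in electronic energy, above the complex of the two partners, and next to it a 9.4 kcal/mol barrier at ωB97M-V/def2-TZVP//B3LYP-D3(BJ)/def2-SVP in the gas phase, in electronic energy, above the complex of the two partners.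

How far have the bond changes come there? Judged by how far the bond changes have come at the transition state, 20% on average (under 40% early, over 60% late), the transition state is early; the per cent of the stretch says where it lies on the way, which is another measure. The path runs in one stage.

Back to the bonds C2-C3 and C7-C4 once more, where at 97% of the stretch of the path in which the bonds change, the electronic energy at B3LYP-D3(BJ)/def2-SVP in the gas phase is 51.5 kcal/mol below the complex of the two partners, with C2-C3 at 1.57 Å (bond order 0.96), C7-C4 at 1.67 Å (0.91). At 97% of that stretch the path is not yet at its end: the energy there lies 20.3 kcal/mol above the minimum at the product end of the path. Over the whole path the calculation gives a reaction energy of -71.8 kcal/mol at B3LYP-D3(BJ)/def2-SVP in the gas phase, in electronic energy, between the minima at the two ends of the path.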